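Question: for the cycloaddition `CN(C)C(=O)[CH:1]=[N+:2]=[N-:3].N#C[C:6]#[C:7]C#N>>CN(C)C(=O)[C@H:1]1[N:2]=[N:3][C:7](C#N)=[C:6]1C#N`, follow the bond changes along the reaction path and state where the transition state lies, how high the barrier is, and in what order the two new bonds close.

Two bonds have to be made, C1-C6 and N3-C7, and as drawn none has to be broken outright. The labels are read off the two reactants. In `CN(C)C(=O)[CH:1]=[N+:2]=[N-:3]` the carbon C1 carries one hydrogen and the carbonyl carbon of the dimethylamide group; it is joined to N2, which bears the formal positive charge, and N2 is joined to the terminal N3, which bears the formal negative charge. In `N#C[C:6]#[C:7]C#N` the carbons C6 and C7 share a triple bond, and each of them carries one cyano group. The product is `CN(C)C(=O)[C@H:1]1[N:2]=[N:3][C:7](C#N)=[C:6]1C#N`. Its ring has five members: C1, N2, N3, C7 and C6. In the drawn structures C1-N2 drops to a single bond. The triple bond between the two alkyne carbons is drawn as a double bond in the product, and N2 and N3 are drawn with a double bond between them on both sides of the arrow. At the transition state the reacting atoms form a ring of five atoms, and the amide carbonyl group is s-cis to the reacting C1-N2 double bond.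

Three things are open. Where on the path does the transition state lie? How high is it? Do C1-C6 and N3-C7 close at one pace, or does one trail the other?

Two conventions come in at this place. For the energies, what follows is electronic energy at B3LYP-D3(BJ)/def2-SVP in the gas phase wherever nothing else is named, with each barrier counted from the complex of the two partners. For the bonds, by bond order is meant the Wiberg bond order in the IAO basis, by charge the IAO charge.

The path is followed from the reactant end, and the things to look at there are the two gaps that must close, from C1 to C6 and from N3 to C7. In the calculation, 3% into the stretch of the path in which the bonds change, the electronic energy at B3LYP-D3(BJ)/def2-SVP in the gas phase stands at 8.4 kcal/mol above the complex of the two partners; C1-C6 is 2.65 Å long (bond order 0.07), N3-C7 is 2.69 Å long (0.05).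

Next comes the top of the path. On its position, the transition state comes at 38% of the stretch of the path in which the bonds change, and judged by how far the bond changes have come, the transition state is early. The computed profile has a barrier in electronic energy above the complex of the two partners at B3LYP-D3(BJ)/def2-SVP in the gas phase that comes to 16.3 kcal/mol. A single-point energy on the same geometry yields a barrier in electronic energy above the complex of the two partners at ωB97M-V/def2-TZVP//B3LYP-D3(BJ)/def2-SVP in the gas phase that comes to 17.2 kcal/mol.

How do the two new bonds stand relative to each other on the way? A useful mark for each bond is the place on the path where its change has reached the midpoint. For the carbon-carbon bond, C1-C6 is half changed at 47% of the stretch of the path in which the bonds change; for the nitrogen-carbon bond, N3-C7 is half changed at 63% of that stretch. As for the sequence, along the path N3-C7 lags behind C1-C6. On the form of the profile, the path runs in one stage.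

What remains is the product end, where the same two distances are to be read again, now as ring bonds of the five-membered ring, beside the energy of the closed ring. Here, 97% into the stretch of the path in which the bonds change, the electronic energy at B3LYP-D3(BJ)/def2-SVP in the gas phase stands at 23.4 kcal/mol below the complex of the two partners; C1-C6 is 1.53 Å long (bond order 0.95), N3-C7 is 1.57 Å long (0.95).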